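Which groups sit on the reacting atoms? The 4-fluorophenyl member shows it: `[CH2:1]=[O+:2][O-:9].C[C:6](c1ccc(F)cc1)=[CH2:7]>>C[C@:6]1(c2ccc(F)cc2)[O:9][O:2][CH2:1][CH2:7]1`. In `[CH2:7]=[C:6](C)c1ccc(F)cc1`, C6 carries a methyl group and the 4-fluorophenyl group, and C7 is a bare methylene end. In `[CH2:1]=[O+:2][O-:9]`, C1 is a methylene end as well, double-bonded to the positive O2, which carries the negative O9. All four members share that molecule.

Which bonds change? C1-C7 forms and O9-C6 forms, while C1-O2 and C7-C6 each drop to a single bond. The product `C[C@@]1(c2ccc(F)cc2)CCOO1` is a five-membered ring with two adjacent oxygens.

What differs from member to member? Only the group on C6, attached directly to a reacting atom. The alkene `C=C(C)c1ccccc1` has a phenyl ring there, and the 4-fluorophenyl ring differs from it by a fluorine opposite the point of attachment. Both of these groups attach through a ring carbon. The alkene `C=C(C)N(C)C(C)=O` attaches through nitrogen, which also bears a methyl group and an acetyl group. The alkene `C=C(C)C(C)C` attaches through a saturated carbon bearing two methyl groups.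

What should the group on C6 do to the barrier? The forecaster reasoned that the alkene would act as the nucleophile through C7, with positive character building at C6. It reasoned that a group able to take up that charge would lower the barrier. The forecaster judged that the nitrogen lone pair of the acetyl(methyl)amino group would do this best, and that this member should have the lowest barrier. The forecaster expected that phenyl would come next, because the ring would conjugate with the alkene and delocalize the charge. The forecaster expected that the 4-fluorophenyl member would sit a touch above phenyl, because fluorine would pull electron density out of the ring. The forecaster reasoned that the isopropyl member would have the highest barrier, because its group could not delocalize charge and its branching would hinder the approach of O9 to C6.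

How high are the barriers? Barriers are counted from the separated molecules; unless something else is named they are given in electronic energy, in the gas phase, at ωB97M-V/def2-TZVP//B3LYP-D3(BJ)/def2-SVP. On the four barriers, the blind forecast that the barriers would rise in the order the acetyl(methyl)amino member, the phenyl member, the 4-fluorophenyl member and the isopropyl member holds as far as the calculation tells them apart: in rising order of the barrier in electronic energy above the separated molecules at ωB97M-V/def2-TZVP//B3LYP-D3(BJ)/def2-SVP in the gas phase: the acetyl(methyl)amino member, -6.6 kcal/mol; the 4-fluorophenyl member, -5.0 kcal/mol, and the phenyl member, -4.8 kcal/mol, and the isopropyl member, -4.4 kcal/mol, about the same. The calculation gives a range of 2.2 kcal/mol between the lowest and the highest value of the barrier in electronic energy above the separated molecules at ωB97M-V/def2-TZVP//B3LYP-D3(BJ)/def2-SVP in the gas phase in the series.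

Does the reaction energy change from member to member along with the barrier? In rising order of the reaction energy in electronic energy between the separate, relaxed molecules of the two sides at ωB97M-V/def2-TZVP//B3LYP-D3(BJ)/def2-SVP in the gas phase: the acetyl(methyl)amino member, -75.5 kcal/mol; the isopropyl member, -73.7 kcal/mol; the phenyl member, -72.2 kcal/mol, and the 4-fluorophenyl member, -72.1 kcal/mol, about the same.

How far have the new bonds come at the transition state? Bond orders are Wiberg bond orders in the IAO basis, at B3LYP-D3(BJ)/def2-SVP. The transition state is early in all four members. The two forming bonds have made 15% of their change in bond order on average at the transition state of the 4-fluorophenyl member, and the two forming bonds have made 16% of their change in bond order on average at the transition state of the acetyl(methyl)amino member. The two forming bonds have made 15% of their change in bond order on average at the transition state of the phenyl member, and the two forming bonds have made 13% of their change in bond order on average at the transition state of the isopropyl member.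

And the distances themselves? The optimised structures have C1-C7 at 2.44 Å and O9-C6 at 2.65 Å at the transition state of the 4-fluorophenyl member and C1-C7 at 2.40 Å and O9-C6 at 2.65 Å at the transition state of the acetyl(methyl)amino member. Next come C1-C7 at 2.45 Å and O9-C6 at 2.66 Å at the transition state of the phenyl member and C1-C7 at 2.48 Å and O9-C6 at 2.67 Å at the transition state of the isopropyl member.

How evenly do the two new bonds change? In rising order of the synchronicity at the transition state: the acetyl(methyl)amino member, 0.68; the 4-fluorophenyl member, 0.76, and the phenyl member, 0.76, about the same; the isopropyl member, 0.82. C1-C7 and O9-C6 are about equally far along at the transition state of the isopropyl member.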